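In `C[C:4](C)=[S+:7][O-:5].c1ccc([C:9]#[CH:1])nc1>>C[C:4]1(C)[S:7][O:5][C:9](c2ccccn2)=[CH:1]1` the bonds that have to be made are C4-C1 and O5-C9, and none has to be broken outright. The step drawn here, read from left to right, is a 1,3-dipolar cycloaddition of a sulfine (a thiocarbonyl oxide) to an alkyne. On the left stand two separate molecules. The sulfine `C[C:4](C)=[S+:7][O-:5]` carries a formal positive charge on S7 and a formal negative charge on O5, and its two ends, C4 and O5, are the atoms that take up the new bonds. C4 bears two methyl groups and is double-bonded to S7. The alkyne `[CH:1]#[C:9]c1ccccn1` has its triple bond between C1 and C9. C1 is the terminal carbon and bears one hydrogen, while C9 bears a pyridine ring, attached through the ring carbon next to the nitrogen. On the right stands one molecule, `C[C:4]1(C)[CH:1]=[C:9](c2ccccn2)[O:5][S:7]1`, which contains a ring of five atoms: C4, S7, O5, C9 and C1. The new bond C4-C1 joins the carbon with the two methyl groups to the terminal alkyne carbon, and the new bond O5-C9 joins the oxygen to the carbon with the pyridine ring. C4-S7 drops to a single bond, and C1-C9 drops to a double bond. The product is drawn neutral, with no formal charge on S7 or O5. For both reaction energies the reactant side's energy is taken off the product side's: a difference between the separate, relaxed molecules of the two sides; a single level serves throughout, B3LYP-D3(BJ)/def2-SVP in the gas phase, for geometries and harmonic frequencies too; throughout this class two molecules become one; each species counts as an ideal gas at 1 atm, 298.15 K. The electronic reaction energy of this step, -63.7 kcal/mol, becomes -46.2 kcal/mol in free energy: the correction amounts to +17.5 kcal/mol. +14.2 kcal/mol is the entropy term by itself: two freely moving molecules have become one, which trades translation and rotation for vibration; zero-point energy and thermal enthalpy make up the other +3.3 kcal/mol of the correction. Taking every class together, over 22,021 computed steps in which two molecules become one, none larger than 28 non-hydrogen atoms, the correction has a median of +18.1 kcal/mol, and four in five lie between +16.1 kcal/mol and +19.7 kcal/mol; for a similar step of a class not counted here: add 18.1 kcal/mol to its electronic reaction energy; margin 2.0 kcal/mol. That margin comes from the classes counted, most of them cycloadditions, and does not hold for every class: many steps that join two molecules add only about 15 kcal/mol. Within the class, over 679 counted steps, the correction has its median at +17.8 kcal/mol; +16.3 kcal/mol to +19.2 kcal/mol holds four of five; this step lies inside that range. The class's rule gives a further step's reaction energy in free energy as its electronic reaction energy plus 17.8 kcal/mol, give or take 1.5 kcal/mol, as far as that range reaches from the median; neither margin says how accurate a reaction energy is at this level: each measures the spread of the correction. For this step the count of molecules alone leads to -45.6 kcal/mol, the calculation to -46.2 kcal/mol: a gap of 0.6 kcal/mol, inside the count's margin of 2.0 kcal/mol. With the class known, -63.7 kcal/mol plus 17.8 kcal/mol comes to -45.9 kcal/mol, which leaves 0.3 kcal/mol to the computed -46.2 kcal/mol, inside the class's margin of 1.5 kcal/mol; here the class's rule comes nearer. A basis as small as def2-SVP describes oxidised sulfur poorly. This step's electronic reaction energy is better taken from ωB97M-V/def2-TZVP, which on the same geometries gives -51.9 kcal/mol.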